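Begin at the reactant end of the path, before any bond has started to change. The reaction as drawn is `Clc1ccc([C:5]#[N+:6][S-:3])cc1.C[C:2]#[C:8]CO>>C[c:2]1[s:3][n:6][c:5](-c2ccc(Cl)cc2)[c:8]1CO`. As drawn, from left to right, this step is a 1,3-dipolar cycloaddition of a nitrile sulfide to an alkyne. I read a scheme like this the way I read any route on a page, atom by atom, and I start with what each partner brings.

One partner is the nitrile sulfide `Clc1ccc([C:5]#[N+:6][S-:3])cc1`. Its reacting chain runs C5, N6, S3. C5 and N6 are joined by a triple bond, N6 bears the formal plus charge, and S3 bears the formal minus charge. S3 sits at the end of the chain and has N6 as its sole neighbour. C5 carries a para-chlorophenyl group, joined to it through a ring carbon, with the chlorine on the opposite side of that benzene ring. N6 and S3 carry no substituent.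

The other partner is the alkyne `C[C:2]#[C:8]CO`, with its triple bond between C2 and C8. C2 carries a methyl group. C8 carries a hydroxymethyl group, a methylene carbon bearing the hydroxyl, which puts the alcohol oxygen one atom away from C8. The two alkyne carbons therefore bear different groups, and none of the five reacting atoms carries a hydrogen.

Now to the bonds. Two bonds form. C5-C8 joins the carbon with the aryl group to the carbon with the hydroxymethyl group. S3-C2 joins the sulfur to the carbon with the methyl group. No bond breaks as drawn. C5-N6 is a triple bond in the nitrile sulfide and a ring bond in the product, and C8-C2 goes the same way, from the triple bond of the alkyne to a ring bond.

What comes out is the isothiazole `C[c:2]1[s:3][n:6][c:5](-c2ccc(Cl)cc2)[c:8]1CO`, which carries no formal charges. Its five-membered ring runs C2, S3, N6, C5, C8 and back to C2. On that ring the methyl group stands on C2, next to the sulfur, and the aryl group stands on C5, next to the nitrogen. The hydroxymethyl group stands on C8, between those two substituted carbons.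

A bond's progress is the share made of its change in Wiberg bond order from end to end of the path; the energies, electronic, in the gas phase, at B3LYP-D3(BJ)/def2-SVP, count from the complex of the two partners. This step's barrier is 16.6 kcal/mol and its reaction energy -69.7 kcal/mol. At the saddle point C5-C8 measures 2.31 Å (bond order 0.23) and S3-C2 measures 2.71 Å (bond order 0.23). The 205 steps of its class, computed alike, have a median of 18% for how far the two forming bonds have come at the saddle point, and eight of ten lie between 16% and 20%; here it is 19% on the mean: this step lies at the upper edge of that span, within a point of its end. Cut in two at their median reaction energy, -75.4 kcal/mol, these steps part so: the more downhill half has its saddle points at a median of 17%, the other half at 19%: in this class the bonds have come less far at the saddle points of the more downhill steps; this step is of the less downhill half. Taken class by class, 87 classes computed alike: the classes' saddle points lie at a median of 27% in the third with the most downhill median reaction energies (-107.9 kcal/mol to -31.5 kcal/mol), 39% in the middle third, 51% in the third at the uphill end (-9.5 kcal/mol to +39.7 kcal/mol); this step's class, at -75.4 kcal/mol, belongs to the first third; for related steps textbooks know this direction, the more downhill the earlier the saddle point, as the Hammond postulate. A next step of this step's class has 2 points to allow for around the class's median: eight of ten or more of its steps keep within that; less far the more downhill that next step is. With the geometries unchanged, a better level, ωB97M-V/def2-TZVP, gives this step a reaction energy of -78.0 kcal/mol. At ωB97M-V/def2-TZVP the median reaction energy for this step's class would be about -83 kcal/mol in place of -75.4 kcal/mol.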